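`COC(=O)c1ccc(/[N:3]=[CH:4]/[O:8][C:7](C)=O)cc1`

I start at the reacting atoms. N3 is an imine nitrogen. It carries the aryl ring and is double-bonded to C4 as drawn. C4 bears one hydrogen and O8. O8 ties C4 to C7, the carbonyl carbon of an acetyl group. I write one member out: `COC(=O)c1ccc(/[N:3]=[CH:4]/[O:8][C:7](C)=O)cc1>>COC(=O)c1ccc([N:3]([CH:4]=[O:8])[C:7](C)=O)cc1`.

Now I read the change. One bond forms and one breaks: N3-C7 forms and O8-C7 breaks. The acetyl group moves from O8 to N3. C4 becomes a formyl carbon, C4-O8 rises to a double bond, and C4-N3 drops to a single bond.

All four members share this core. Only the group on N3 differs. That group is always an aryl ring, and its substituent stands on the ring, away from N3, C4, O8 and C7. Three members carry the substituent para to N3. One carries it meta: `CC(=O)O/C=N/c1cccc(C(F)(F)F)c1`. I can also sort them by the substituent itself. Two have a carbonyl group on the ring, the 4-(methoxycarbonyl)phenyl and the 4-acetylphenyl members. Two have a trifluoromethyl group.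

What would the structures alone lead one to say about the barriers? The forecaster pictured the attack of the nitrogen lone pair on the acetyl carbonyl as the decisive event. The forecaster reasoned that the substituent would act only through N3. It argued that the barrier would depend on how much each group drains N3. The forecaster thought that a para carbonyl group would pull the lone pair into the ring and blunt it. It judged that the acetyl group would pull hardest and that the ester group would pull a little less. The forecaster assumed that the trifluoromethyl group would deplete N3 less than either para carbonyl group. It reasoned that the meta position would weaken that effect further. The forecaster expected that the barriers would rise in this sequence: the 3-(trifluoromethyl)phenyl member, the 4-(trifluoromethyl)phenyl member, the 4-(methoxycarbonyl)phenyl member, the 4-acetylphenyl member.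

Now I need energies. Energies are given in electronic energy at ωB97M-V/def2-TZVP//B3LYP-D3(BJ)/def2-SVP in the gas phase, unless something else is named, and a barrier is counted from the reactant at its lowest located minimum. On the ranking of the four barriers, the blind forecast that the barriers would rise in the order the 3-(trifluoromethyl)phenyl member, the 4-(trifluoromethyl)phenyl member, the 4-(methoxycarbonyl)phenyl member and the 4-acetylphenyl member stays open: the calculation does not settle it: in rising order of the barrier in electronic energy above the reactant at its lowest located minimum at ωB97M-V/def2-TZVP//B3LYP-D3(BJ)/def2-SVP in the gas phase: the 4-(methoxycarbonyl)phenyl member, 24.9 kcal/mol, and the 4-acetylphenyl member, 24.9 kcal/mol, and the 3-(trifluoromethyl)phenyl member, 25.0 kcal/mol, and the 4-(trifluoromethyl)phenyl member, 25.2 kcal/mol, about the same. The width of the series comes to a range of 0.3 kcal/mol between the lowest and the highest value of the barrier in electronic energy above the reactant at its lowest located minimum at ωB97M-V/def2-TZVP//B3LYP-D3(BJ)/def2-SVP in the gas phase in the series. Beside that figure I put a range of 0.2 kcal/mol between the lowest and the highest value of the barrier in electronic energy above the reactant at its lowest located minimum at B3LYP-D3(BJ)/def2-SVP in the gas phase in the series.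

I move to the next quantity, the reaction energy. In rising order of the reaction energy in electronic energy between the separate, relaxed molecules of the two sides at ωB97M-V/def2-TZVP//B3LYP-D3(BJ)/def2-SVP in the gas phase: the 3-(trifluoromethyl)phenyl member, -11.1 kcal/mol, and the 4-acetylphenyl member, -10.9 kcal/mol, and the 4-(trifluoromethyl)phenyl member, -10.7 kcal/mol, about the same; the 4-(methoxycarbonyl)phenyl member, -9.5 kcal/mol.

Now the bonds at the saddle point. The bond orders are of Wiberg's kind, in the IAO basis and the charges are IAO charges, at B3LYP-D3(BJ)/def2-SVP. The transition state is central in all four members. I go through the members one at a time. N3-C7 has covered 37% of the way to its product bond order at the transition state of the 4-(methoxycarbonyl)phenyl member, and O8-C7 has covered 56% of the way to its product bond order. Next, N3-C7 has covered 37% of the way to its product bond order at the transition state of the 4-acetylphenyl member, and O8-C7 has covered 55% of the way to its product bond order. Then N3-C7 has covered 37% of the way to its product bond order at the transition state of the 4-(trifluoromethyl)phenyl member, and O8-C7 has covered 56% of the way to its product bond order. I also note that N3-C7 has covered 37% of the way to its product bond order at the transition state of the 3-(trifluoromethyl)phenyl member, and O8-C7 has covered 56% of the way to its product bond order.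

My remaining question concerns the charges. The two carbonyl members have N3 with a charge of -0.28 e at the transition state of the 4-(methoxycarbonyl)phenyl member and N3 with a charge of -0.28 e at the transition state of the 4-acetylphenyl member. The two trifluoromethyl members have N3 with a charge of -0.29 e at the transition state of the 3-(trifluoromethyl)phenyl member and N3 with a charge of -0.29 e at the transition state of the 4-(trifluoromethyl)phenyl member. I finish on the two atoms of the breaking bond, in one member, with C7 with a charge of 0.51 e at the transition state of the 4-(methoxycarbonyl)phenyl member and O8 with a charge of -0.42 e.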